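Both sides of each step below carry the same atoms, the same bonds and the same rings, and the drawing of the start serves for the end as well; what moves is one ring, turning about the single bond that joins it to its neighbour. In each the step is a biaryl-type turn through the plane. All the figures in this note have one origin. Both energies and geometries stem from a neural network potential, OrbMol v2. For each molecule, read the atoms beside the axis first, and then see which of them pass each other.

First, `CC1(CCN(CC1)c1c[n:5][c:7](-[c:1]2[c:4](c(Cl)cc[cH:2]2)[Cl:3])[c:8](n1)N)NC(=O)c1cccc(C([NH:6]O)=O)c1`, case A. Here C1-C7 joins a benzene ring to a pyrazine ring. A piperidine on the pyrazine carries an amide, which leads out to a second benzene ring and a hydroxamic acid group, and the nitrogen of that group holds H6. Of the four atoms beside the axis of case A, C2 bears a hydrogen, C4 bears a chlorine, N5 is bare and C8 bears an amino group. Going through the plane brings C4 of case A past N5 and C2 past C8. The twist of one ring against the other of case A is about 55° in the first minimum, 2° in the transition state and about 50° in the second minimum. Where C4 of case A passes N5, the nearest approach is Cl3···N5 at 2.81 Å. H6···N5 of case A is 2.0 Å in the first minimum, 2.4 Å in the transition structure and 4.2 Å in the second minimum.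

Next, `c1c(c(C)cc(C)c1)NC(=O)CSc1[n:15]([c:14](-[c:11]2[cH:12]c(F)c(c[c:10]2[Cl:9])Cl)[n:13]n1)N`, case B. Here C11-C14 joins a benzene ring to a triazole ring. A fluorine and a further chlorine sit on the far side of the benzene ring, and a sulfur arm on the triazole runs out to an amide and a dimethylphenyl ring. Around C11-C14 of case B, C12 bears a hydrogen, C10 bears a chlorine, N13 is bare and N15 bears an amino group. In the flat form of case B C10 lines up with N13, and C12 with N15. The twist of one ring against the other of case B moves from about 55° through 1° in the transition state to about 40°. At the saddle point, where C10 of case B meets N13, Cl9···N13 is down to 2.89 Å.

Last, `c12c(cnc(C)n1)[cH:19][c:20]([c:16](n2)N)-[c:22]1[c:18]([CH3:17])ccc[c:23]1Cl`, case C. Here C22-C20 joins a benzene ring to the pyridine half of a fused pyridine and pyrimidine pair, and the pyrimidine half carries a methyl group of its own, far from the axis. Next to the axis of case C, C18 bears a methyl group, C23 bears a chlorine, C16 bears an amino group and C19 bears a hydrogen. In the flat form of case C C18 lines up with C19, and C23 with C16. The angle between the two ring planes of case C moves from about 85° through 10° at the saddle to about 90°. At the transition state, where C18 of case C meets C19, H17···H19 is down to 1.94 Å. The molecules differ in more than the groups next to the axis.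

How do the barriers rank across this set? Gas-phase electronic energy is meant, measured from the starting form. The calculation yields a 3.4 kcal/mol barrier for case B. Each barrier comes from one starting conformer only. End minus start of case B comes to 0.6 kcal/mol, and the two count as level. Next comes a barrier of 12.2 kcal/mol for case A. The end of case A lies 6.2 kcal/mol above the start. Last stands a saddle point 35.2 kcal/mol above the start for case C. A single way over the top was computed for each molecule, and others may exist. The end of case C lies at 0.0 kcal/mol against the start, which counts as level. The barriers rise in the order case B, case A, case C. Keep that order beside the drawings when you go back over the atoms at each axis. The potential was fitted to ωB97M-V with def2-TZVPD.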